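`[H]/N=[CH:2]\[CH:6](C)[C:1](O)=[O:5]`

C2-O5 has to form and C2-C6 has to break in this step, `[H]/N=[CH:2]\[CH:6](C)[C:1](O)=[O:5]>>[H]/N=[CH:2]\[O:5]/[C:1](O)=[CH:6]/C`. Its class: steps of two public data sets, computed anew, in which bonds between the same elements form, break and change their order in the same pattern.

What are you looking at on the left? One molecule, a carboxylic acid with an imine at the end of its chain. C1 is the acid carbon: it carries a hydroxy group and a double bond to O5, and it is joined to C6. C6 carries one hydrogen and a methyl group, and its two other neighbours are C1 and C2. C2 is the imine carbon: it carries one hydrogen and a double bond to a nitrogen, and that nitrogen bears a hydrogen of its own.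

Which atoms do you need to watch? C1, C2, C6 and O5. The hydroxy group, the methyl group and the nitrogen stand outside the list of changing bonds.

So what happens to C2? It parts from C6 and attaches to O5, and it takes its hydrogen and the imine nitrogen with it. In the same step, C1-C6 rises to a double bond and C1-O5 drops to a single bond.

What do you have on the right? One molecule again, with the same atoms. O5 now links C1 and C2, and C1, still bearing its hydroxy group, is doubly bonded to C6.

Is there a ring in either drawn molecule? No, both are open chains. At the saddle point, the reacting atoms form a ring of four atoms: C2, C6, C1 and O5.

Gas phase, electronic energies, barriers from the minimum at the reactant end of the path; the geometries come from B3LYP-D3(BJ)/def2-SVP. This step's barrier is 74.1 kcal/mol at M06-2X/def2-TZVP and 74.5 kcal/mol at ωB97M-V/def2-TZVP: it moves by +0.4 kcal/mol. Its class, 241 steps computed alike, has a median of -0.4 kcal/mol for that change, with eight of ten from -1.3 kcal/mol to +0.7 kcal/mol: this step lies inside that span. A small median move, -0.4 kcal/mol: what counts on a next step of this class computed alike is the allowance, 1.1 kcal/mol around the barrier at M06-2X/def2-TZVP with the median added: it held in eight of ten or more of these steps. For this step the sum is 73.7 kcal/mol and the barrier at ωB97M-V/def2-TZVP 74.5 kcal/mol: 0.8 kcal/mol apart, within the allowance; without the median added the miss is 0.4 kcal/mol; this step is one of the 241 steps counted.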